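Take the reactant end of the path, where the two molecules are whole: `C[C:5](c1cccc(C#N)c1)=[CH2:7].C[C:6](=[O:2])[O:1][OH:4]>>C[C@@:5]1(c2cccc(C#N)c2)[CH2:7][O:4]1.C[C:6]([OH:2])=[O:1]`. The step drawn here, read from left to right, is an epoxidation of an alkene by a peracid (the Prilezhaev reaction).

On the left stands the alkene `[CH2:7]=[C:5](C)c1cccc(C#N)c1`. C5 carries a methyl group and a benzene ring bearing a cyano group, and C7 is a methylene end, joined to C5 by the double bond. Beside it stands the peracid `C[C:6](=[O:2])[O:1][OH:4]`. C6 carries a methyl group, a double bond to O2 and a single bond to O1; O1 is bonded to O4, and O4 holds H4. On the right stand an epoxide, with its new three-membered ring, and acetic acid.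

Reading across the arrow, C7-O4, C5-O4 and H4-O2 are the three new bonds, and O4-H4 and O4-O1 are the two that break. H4 moves from O4 to O2. In the same step C7-C5 drops to a single bond, O1-C6 rises to a double bond and C6-O2 drops to a single bond. O4 stands in four of the bonds that form or break, and that is the atom I want to follow.

For the energies that come, unless the sentence names something else, read every energy as electronic energy at B3LYP-D3(BJ)/def2-SVP in the gas phase and every barrier as measured from the complex of the two partners. Bond orders are Wiberg bond orders in the IAO basis and charges are IAO charges. Look at O4 with its partners C7, C5 and O1, and at H4 on its way to O2. In the calculation, 4% of the way along the stretch of the path in which the bonds change, the electronic energy at B3LYP-D3(BJ)/def2-SVP in the gas phase lies 12.7 kcal/mol above the complex of the two partners; C7-O4 measures 2.28 Å (bond order 0.08), C5-O4 measures 2.56 Å (0.05), H4-O2 measures 1.71 Å (0.11), O4-H4 measures 0.99 Å (0.75), O4-O1 measures 1.52 Å (0.88).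

Where does the transition state lie? The transition state is reached at 30% of the stretch of the path in which the bonds change. The climb to that point comes to a 21.4 kcal/mol barrier above the complex of the two partners, in electronic energy at B3LYP-D3(BJ)/def2-SVP in the gas phase. A second level of theory gives a 31.2 kcal/mol barrier above the complex of the two partners, in electronic energy at ωB97M-V/def2-TZVP//B3LYP-D3(BJ)/def2-SVP in the gas phase.

How far have the bond changes come there? Judged by how far the bond changes have come at the transition state, 26% on average (under 40% early, over 60% late), the transition state is early; the per cent of the stretch says where it lies on the way, which is another measure. Which of the two carbon-oxygen bonds to O4 has come further at that point? C7-O4 is further along than C5-O4 at the transition state. And how does the break of O4-O1 stand against those two new bonds? O4-O1 and C7-O4 are about equally far along at the transition state, and at the transition state, C5-O4 is less advanced than O4-O1. How does the hydrogen stand at that point? H4-O2 and O4-H4 are about equally far along at the transition state.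

The path runs in one stage. Do the bonds change together or one after the other? Along the path O4-O1 changes before C5-O4, and along the path C7-O4 changes before H4-O2. What about the two bonds at H4? Along the path H4-O2 and O4-H4 change together. At which points do the two carbon-oxygen bonds reach the middle of their change? C7-O4 reaches half of its change at 34% of the stretch of the path in which the bonds change, and C5-O4 reaches half of its change at 70% of that stretch.

Now look at H4, with O4-H4 and H4-O2 side by side, and at O4-O1. On the path, 76% of the way along the stretch of the path in which the bonds change, the electronic energy at B3LYP-D3(BJ)/def2-SVP in the gas phase lies 4.8 kcal/mol below the complex of the two partners; C7-O4 measures 1.43 Å (bond order 0.94), C5-O4 measures 1.92 Å (0.55), H4-O2 measures 1.24 Å (0.48), O4-H4 measures 1.29 Å (0.37), O4-O1 measures 2.29 Å (0.06).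

From the point at 76% of that stretch the energy has 46.9 kcal/mol yet to fall to the minimum at the product end of the path. The step as drawn has a -51.7 kcal/mol reaction energy between the minima at the two ends of the path, in electronic energy at B3LYP-D3(BJ)/def2-SVP in the gas phase.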